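A dimethylamino group sits on a methylene carbon, and that methylene is bonded to the terminal carbon of a ketene, which also carries a methyl group: `C[C:4](=[C:7]=[O:6])[CH2:1][N:2](C)C>>C[C:4]([C:7](=[O:6])[N:2](C)C)=[CH2:1]`. Its class: steps of two public data sets, computed anew, in which bonds between the same elements form, break and change their order in the same pattern.

Take the reactant by its labels. C4 is the terminal ketene carbon: it carries the methyl group and C1, and it is double-bonded to C7. C7 is the central ketene carbon, bonded to C4 and O6 and to nothing else, and it carries no hydrogen. C1 is the methylene, with two hydrogens, and it links C4 to N2. N2 is an amine nitrogen whose three partners are C1 and two methyl groups. The molecule has no ring, and no atom bears a formal charge.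

In this step the dimethylamino group passes from C1 to C7, across C4. N2-C7 forms and C1-N2 breaks. C4-C7 drops to a single bond, and C1-C4 rises to a double bond. C7-O6 is drawn double on both sides of the arrow. No hydrogen changes its place, and the methyl groups stay on N2 and C4. The product is an amide with a terminal methylene: C7 now bears O6, N2 and C4, and C1 bears its two hydrogens and the new double bond. At the saddle point, C1, N2, C7 and C4 form a ring of four atoms, and the bond C7-O6 lies outside it.

Geometries from B3LYP-D3(BJ)/def2-SVP; on them electronic energies in the gas phase, barriers from the minimum at the reactant end of the path. The barrier of this step: 36.8 kcal/mol at M06-2X/def2-TZVP; 35.5 kcal/mol at ωB97M-V/def2-TZVP; the move, -1.3 kcal/mol. The 181 steps of its class computed alike show -1.5 kcal/mol in the median for that change, eight of ten between -2.2 kcal/mol and -0.9 kcal/mol: this step lies inside that span. What to allow for on a next step of this class computed alike: 0.7 kcal/mol around the barrier at M06-2X/def2-TZVP with the class's median added, as in eight of ten or more of these steps. For this step the sum is 35.3 kcal/mol and the barrier at ωB97M-V/def2-TZVP 35.5 kcal/mol: 0.2 kcal/mol apart, within the allowance; without the median added the miss is 1.3 kcal/mol; this step is one of the 181 steps counted.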